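Question: for the step `N/[CH:2]=[C:3](\O)[CH2:1][CH:6]=O>>N[CH:2]([CH:6]=O)[C:3](O)=[CH2:1]`, how far does the barrier differ from one level of theory to another?

C6-C2 has to form and C1-C6 has to break. C1-C3 rises to a double bond and C3-C2 drops to a single bond. In the drawn structures, C2 carries the amino group, C3 carries the hydroxyl group, and C6 is the carbon of the aldehyde group. This aldehyde carbon is bonded to C1 in the reactant and to C2 in the product, and C3 stays between C1 and C2 throughout. At the saddle point, the reacting atoms C1, C3, C2 and C6 form a ring of four atoms.

The saddle point and the minima on both sides were optimised at B3LYP-D3(BJ)/def2-SVP in gas phase, and the other two levels are single points on those structures. Two questions are open. What does going to each of the other levels do to the barrier? And how high is the barrier at each level? Throughout, energies are given in electronic energy at B3LYP-D3(BJ)/def2-SVP in the gas phase, unless something else is named, and a barrier is counted from the minimum at the reactant end of the path.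

To begin with the dispersion term, at B3LYP-D3(BJ)/def2-SVP, in electronic energy, the D3(BJ) dispersion term moves the barrier, counted from the minimum at the reactant end of the path, by 1.0 kcal/mol, which counts as about the same. As for the remaining single point, going from B3LYP-D3(BJ)/def2-SVP to M06-2X/def2-TZVP//B3LYP-D3(BJ)/def2-SVP, in electronic energy in the gas phase, raises the barrier, counted from the minimum at the reactant end of the path, by 2.5 kcal/mol.

Now the barriers themselves, with the level of the geometry at the head of the list. With the saddle point and the minima on both sides kept as optimised at B3LYP-D3(BJ)/def2-SVP, the barrier in electronic energy above the minimum at the reactant end of the path in the gas phase comes to 50.7 kcal/mol at B3LYP-D3(BJ)/def2-SVP, 51.7 kcal/mol at B3LYP/def2-SVP and 53.2 kcal/mol at M06-2X/def2-TZVP.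

What remains is the energy between the reactant and the product. For the step as drawn, the calculation arrives at a 4.0 kcal/mol reaction energy in electronic energy between the minima at the two ends of the path at B3LYP-D3(BJ)/def2-SVP in the gas phase. Beside it stands a 5.0 kcal/mol reaction energy in electronic energy between the minima at the two ends of the path at B3LYP/def2-SVP//B3LYP-D3(BJ)/def2-SVP in the gas phase. The third figure for this step is a 4.3 kcal/mol reaction energy in electronic energy between the minima at the two ends of the path at M06-2X/def2-TZVP//B3LYP-D3(BJ)/def2-SVP in the gas phase.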